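Let us put the reaction on the board: `COC(OC)[C:4](=[O:1])[CH:6]=[C:5]=[O:2].[CH2:7]=[O:8]>>COC(OC)[C:4]1=[CH:6][C:5](=[O:2])[O:8][CH2:7][O:1]1`. On C4 sits the dimethoxymethyl group, and C4 also holds the carbonyl oxygen O1. Next to C4 stands C6, which carries one hydrogen and is doubly bonded to C5, and C5 in turn is doubly bonded to O2. That is the ketene end of the molecule `COC(OC)C(=O)C=C=O`. The partner, `[CH2:7]=[O:8]`, is formaldehyde, with C7 as its methylene end and O8 as its oxygen.

Now we count what has to change as drawn. Two bonds form, O1-C7 and C5-O8, and they tie the two molecules into one. O1-C4 drops to a single bond, C6-C5 drops to a single bond, C7-O8 drops to a single bond, and C4-C6 rises to a double bond. The drawn product `COC(OC)[C:4]1=[CH:6][C:5](=[O:2])[O:8][CH2:7][O:1]1` holds a six-membered ring. In that ring, C7 sits between O1 and O8, and C4 still carries the dimethoxymethyl group.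

The step drawn here, read from left to right, is a [4+2] cycloaddition of an alpha-oxoketene with a carbonyl compound to a 1,3-dioxin-4-one.

Two matters stay open for us at the board: the place of the transition state on the path, and the height of the barrier. A word on the numbers: what follows is electronic energy at B3LYP-D3(BJ)/def2-SVP in the gas phase wherever nothing else is named, with each barrier counted from the complex of the two partners. For the bonds, the charges are IAO charges and the bond orders are of Wiberg's kind, in the IAO basis.

We walk the path from the reactant end, with our eyes on the pair O1 and C7 and on the pair C5 and O8. At 26% of the stretch of the path in which the bonds change the electronic energy at B3LYP-D3(BJ)/def2-SVP in the gas phase is 5.6 kcal/mol above the complex of the two partners, with O1-C7 at 2.21 Å (bond order 0.15), C5-O8 at 2.25 Å (0.12).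

Where does the transition state lie? The transition state comes at 36% of the stretch of the path in which the bonds change. How high does it stand? The calculation finds a barrier of 5.8 kcal/mol in electronic energy above the complex of the two partners at B3LYP-D3(BJ)/def2-SVP in the gas phase. Beside it stands a barrier of 8.8 kcal/mol in electronic energy above the complex of the two partners at ωB97M-V/def2-TZVP//B3LYP-D3(BJ)/def2-SVP in the gas phase.

How do we class this saddle point? Judged by how far the bond changes have come at the transition state, 18% on average (under 40% early, over 60% late), the transition state is early; the per cent of the stretch says where it lies on the way, which is another measure. The path has a single stage.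

Now we go back to O1-C7 and C5-O8 on the other side of the saddle point: at 76% of the stretch of the path in which the bonds change the electronic energy at B3LYP-D3(BJ)/def2-SVP in the gas phase is 6.3 kcal/mol below the complex of the two partners, with O1-C7 at 1.73 Å (bond order 0.64), C5-O8 at 1.64 Å (0.66). At 76% of that stretch the path is not yet at its end: the energy there lies 20.9 kcal/mol above the minimum at the product end of the path. The step as drawn carries a reaction energy of -27.2 kcal/mol in electronic energy between the minima at the two ends of the path at B3LYP-D3(BJ)/def2-SVP in the gas phase.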